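Look at the reactant with me, `CC(=[NH2+])[C:8]1=[N:4][N:2]1[CH-]N`, and start where the forecaster started. The forecaster thought at once of a three-membered ring that should want to open. You can read the ring off the drawing: C8, N4 and N2. N2 carries a carbon with a formal negative charge and an amino group. C8 carries a carbon that is doubly bonded to a positively charged nitrogen. In the product, `CC(N)=[C:8]=[N:4]/[N:2]=C\N`, the ring is gone and no formal charge is left. One drawn bond changes: N2-C8 breaks.

How did the forecaster picture the electrons moving? The forecaster pictured the negatively charged carbon pushing its lone pair toward N2. It reasoned that the electrons of the breaking ring bond would slide onto C8 and from there toward the positively charged group. The forecaster judged that push and pull would be aligned across the breaking bond. It reasoned that losing both the ring and the formal charges should release plenty of energy. From that, the forecaster inferred a transition state that would come early on the path, and it expected the ring bond to be only partly stretched there. The barrier should then be low, the forecaster argued, paying for the stretch of the ring bond and a slight reorganisation of the pi system.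

Now the calculation, one thing after the other. What does the path look like? The calculation says that the path has a single stage, and the saddle point carries a single imaginary frequency of 375i cm-1. Where does the ring bond start? The calculation gives an N2-C8 distance of 1.39 Å at the reactant end of the path. At the saddle point it gives an N2-C8 distance of 1.63 Å at the transition state. On this length, the forecast of 1.85 Å for N2-C8 came out 0.22 Å too long.

How far has the bonding changed by then? A convention comes in here: charges are IAO charges and bond orders are Wiberg bond orders in the IAO basis, at B3LYP-D3(BJ)/def2-SVP. The calculation finds an N2-C8 bond order of 0.58 at the transition state and an N4-C8 bond order of 1.50. In terms of progress, N2-C8 stands at 40% of its change in bond order. You can also follow the charge on the two atoms that part. The calculation puts 0.05 e on N2 at the reactant end of the path and 0.15 e on C8. At the saddle point it puts -0.17 e on N2 at the transition state and 0.21 e on C8. On the position of the saddle point along the path, the blind forecast that the transition state would be early holds: the transition state is early.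

That leaves the energies, and you need the convention for them: barriers are counted from the minimum at the reactant end of the path; unless something else is named they are given in electronic energy, in the gas phase, at ωB97M-V/def2-TZVP//B3LYP-D3(BJ)/def2-SVP. For the whole step the calculation gives a reaction energy in electronic energy between the minima at the two ends of the path at ωB97M-V/def2-TZVP//B3LYP-D3(BJ)/def2-SVP in the gas phase that comes to -40.3 kcal/mol. How high is the climb? The calculation gives a barrier of 6.9 kcal/mol in electronic energy above the minimum at the reactant end of the path at ωB97M-V/def2-TZVP//B3LYP-D3(BJ)/def2-SVP in the gas phase. On the barrier, the blind forecast of 6.0 kcal/mol for the barrier in electronic energy above the minimum at the reactant end of the path at ωB97M-V/def2-TZVP//B3LYP-D3(BJ)/def2-SVP in the gas phase came out 0.9 kcal/mol too low, which counts as a hit.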